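The bonds that have to be made and broken between the labelled atoms are those of `COC[C@:5]1(C)[CH2:7][C:6](=O)[O:3]1>>COC[C:5](C)=[CH2:7].O=[C:6]=[O:3]`. The step drawn here, read from left to right, is a loss of carbon dioxide from a beta-lactone ([2+2] cycloreversion to an alkene). The reactant `COC[C@:5]1(C)[CH2:7][C:6](=O)[O:3]1` is a neutral molecule built on a four-membered ring, which runs from C5 through C7 to C6, on to O3 and back to C5. Two ring bonds must break: C7-C6, between the methylene carbon and the carbonyl carbon, and C5-O3, between the ring oxygen and the quaternary carbon. These two bonds stand opposite each other in the ring. No bond forms between atoms that are unbonded in the reactant. Beyond its ring bonds to O3 and C7, C5 carries a methyl group and a methoxymethyl group. Its four different substituents make it a stereocentre, drawn with one defined configuration. The ether oxygen of the methoxymethyl group is separated from C5 by a methylene carbon, and none of its bonds changes. C7 carries two hydrogens. C6 carries the carbonyl oxygen, which has no label, and no hydrogen. O3 is bonded to C5 and C6 alone. In the products the ring is gone. C7-C5 rises to a double bond, which makes `[CH2:7]=[C:5](C)COC` an alkene with a methylene end at C7, and C5 bears the methyl and methoxymethyl groups and is a stereocentre no longer. O3-C6 rises to a double bond, which gives `O=[C:6]=[O:3]`, where C6 bears two oxygens, each by a double bond. Electronic energies in the gas phase, barriers from the reactant at its lowest located minimum; both levels on geometries from B3LYP-D3(BJ)/def2-SVP. At B3LYP/def2-SVP this step's barrier is 34.6 kcal/mol, at B3LYP-D3(BJ)/def2-SVP 33.8 kcal/mol: a move by -0.8 kcal/mol. That move has a median of -0.8 kcal/mol in its class (166 steps computed alike) and runs from -1.3 kcal/mol to -0.5 kcal/mol in eight of ten: this step lies inside that span. A next step of this class computed alike: its barrier at B3LYP/def2-SVP plus the class's median, give or take 0.5 kcal/mol, is what to expect at B3LYP-D3(BJ)/def2-SVP: it held in eight of ten or more of these steps. For this step too the sum came within the allowance: 33.8 kcal/mol, 0.0 kcal/mol from its barrier at B3LYP-D3(BJ)/def2-SVP.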